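`CC(=O)[N-:2][N+:5](C)=[CH2:8].C[C:9]#[C:3]CC#N>>CC(=O)[N:2]1[N:5](C)[CH2:8][C:3](CC#N)=[C:9]1C`

`CC(=O)[N-:2][N+:5](C)=[CH2:8].C[C:9]#[C:3]c1ccco1>>CC(=O)[N:2]1[N:5](C)[CH2:8][C:3](c2ccco2)=[C:9]1C`

The two reactions shown share their class: either one, taken from left to right as drawn, is a 1,3-dipolar cycloaddition of an azomethine imine to an alkyne.

Only the group on C3 differs: the cyanomethyl member has a cyanomethyl group there, the 2-furyl member a 2-furyl group. Left-hand side of each reaction: two separate molecules. One is the same azomethine imine in both, with a negative formal charge on N2, a positive formal charge on N5, and a double bond from N5 to the methylene carbon C8. The other is an alkyne, with a triple bond between C3 and C9; C9 carries a methyl group. Right-hand side of each: one molecule, a five-membered ring of N2, N5, C8, C3 and C9, with no formal charges. Two bonds form, C8-C3 and N2-C9, and no link between two atoms is gone. C8-N5 drops to a single bond. C3-C9 drops to a double bond. The changed group sits directly on C3, an atom whose bonds change, on both sides: on an alkyne carbon at the left, on a ring carbon at the right. In the cyanomethyl member, a methylene carbon is attached to C3, with the cyano group beyond it. In the 2-furyl member, the furan ring is attached to C3 through the ring carbon next to its oxygen.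

A difference of 1.0 kcal/mol or less is too close to call; above that, the lower reaction energy is the more negative or less positive one; only the kind of energy changes; level and medium stay B3LYP-D3(BJ)/def2-SVP and the gas phase; neither kind of energy has structures of its own: structures and harmonic frequencies are those of B3LYP-D3(BJ)/def2-SVP; either member's reaction energy is a difference between the separate, relaxed molecules of the two sides: right-hand side less left-hand side; free energy is meant at 298.15 K, with each molecule as an ideal gas at 1 atm; both reactions join two molecules into one; the entropy lost with the free motion of two molecules enters only the free energy, with a plus sign.

The cyanomethyl member has a reaction energy of -65.6 kcal/mol in electronic energy, the 2-furyl member one of -64.7 kcal/mol: a difference of 0.9 kcal/mol, too close to call.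

The cyanomethyl member's reaction energy in free energy amounts to -46.1 kcal/mol, the 2-furyl member's to -44.7 kcal/mol; the two differ by 1.4 kcal/mol, with the cyanomethyl member the lower.

On paper, the 2-furyl member's reaction forwards and the cyanomethyl member's backwards add up to an exchange, whose energy is the 2-furyl member's reaction energy less the cyanomethyl member's.

The shifts from electronic energy to free energy are +19.5 kcal/mol (the cyanomethyl member) and +20.0 kcal/mol (the 2-furyl member); the difference reads +0.9 kcal/mol in electronic energy and +1.4 kcal/mol in free energy and so changes by 0.5 kcal/mol.

From 257 reactions of this class 263 pairs were formed and counted: a pair's difference changes by a median of 0.5 kcal/mol, against 18.0 kcal/mol for a reaction energy alone, both as sizes; in eight pairs out of ten the change is 1.0 kcal/mol or less; of 197 pairs with a lower member in electronic energy, that member is still the lower in free energy in 194, the other one in none, and the call is too close in 3; this pair is one of the pairs counted for the class.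

On a further pair from this class, the difference in free energy can be put equal to the one in electronic energy, a rule that is off by 1.0 kcal/mol or less eight times out of ten; the lower member stays the lower in 194 of 197 pairs that can be ranked; a difference changes by 0.5 kcal/mol in the median, a reaction energy on its own shifts by 18.0 kcal/mol: at least twice as much; whether the harmonic treatment is right in itself, these counts do not say.

Carried over unchanged, this pair's difference would be off by 0.5 kcal/mol, within the 1.0 kcal/mol allowed; and a ranking is possible in free energy (the cyanomethyl member lower) but not in electronic energy.

How often such an estimate holds was counted on some computed cases of the class; for further cases it may hold less often.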